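`CO/[C:4]([CH:3]=[CH2:8])=[CH:7]\CCC/[CH:9]=[CH:1]/Cl`

I start with the bonds. Two have to be made, C8-C1 and C7-C9, as drawn in `CO/[C:4]([CH:3]=[CH2:8])=[CH:7]\CCC/[CH:9]=[CH:1]/Cl>>CO[C:4]1=[CH:3][CH2:8][C@@H:1](Cl)[C@@H:9]2CCC[C@H:7]12`. No bond breaks outright. C8-C3 drops to a single bond. C4-C7 drops to a single bond. C1-C9 drops to a single bond. C3-C4 rises to a double bond.

Now the groups. C4 bears the methoxy group and C1 bears the chlorine. Three methylene groups link C7 to C9, so the new bond C7-C9 closes a five-membered ring. The new bond C8-C1 closes a six-membered ring of C1, C8, C3, C4, C7 and C9. I commit to that reading of the structures.

The step drawn here, read from left to right, is an intramolecular Diels-Alder reaction.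

At the saddle point the ring fusion is cis. That saddle point and the minima on both sides were optimised at B3LYP-D3(BJ)/def2-SVP, in the gas phase. Every other level I take up is a single point on those geometries. My questions are plain. How high is the barrier at the geometry's own level? What does each other level give for this saddle point? How far does each of those numbers lie from the first?

Unless something else is named, an energy here is an electronic energy at B3LYP-D3(BJ)/def2-SVP in the gas phase and a barrier is counted from the reactant at its lowest located minimum. I begin with the reference: the calculation gives a barrier that comes to 22.8 kcal/mol in electronic energy above the reactant at its lowest located minimum at B3LYP-D3(BJ)/def2-SVP in the gas phase. Single points next. The level that changes only the basis set yields a barrier that comes to 23.4 kcal/mol in electronic energy above the reactant at its lowest located minimum at B3LYP-D3(BJ)/6-31G(d)//B3LYP-D3(BJ)/def2-SVP in the gas phase. I move to another functional and note a barrier that comes to 23.0 kcal/mol in electronic energy above the reactant at its lowest located minimum at PBE0-D3(BJ)/def2-TZVP//B3LYP-D3(BJ)/def2-SVP in the gas phase. One more functional, and I write down a barrier that comes to 30.2 kcal/mol in electronic energy above the reactant at its lowest located minimum at ωB97X-D/def2-TZVP//B3LYP-D3(BJ)/def2-SVP in the gas phase.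

Now the other end of the path. The step from reactant to product comes with a reaction energy that comes to -42.3 kcal/mol in electronic energy between the reactant and the product, each at its lowest located minimum at B3LYP-D3(BJ)/def2-SVP in the gas phase. The change of basis set brings a reaction energy that comes to -42.0 kcal/mol in electronic energy between the reactant and the product, each at its lowest located minimum at B3LYP-D3(BJ)/6-31G(d)//B3LYP-D3(BJ)/def2-SVP in the gas phase. Next stands a reaction energy that comes to -47.7 kcal/mol in electronic energy between the reactant and the product, each at its lowest located minimum at PBE0-D3(BJ)/def2-TZVP//B3LYP-D3(BJ)/def2-SVP in the gas phase. I close this list with a reaction energy that comes to -43.9 kcal/mol in electronic energy between the reactant and the product, each at its lowest located minimum at ωB97X-D/def2-TZVP//B3LYP-D3(BJ)/def2-SVP in the gas phase.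

Now I set each barrier against the reference, in the same order of levels. With B3LYP-D3(BJ)/def2-SVP as the reference, B3LYP-D3(BJ)/6-31G(d)//B3LYP-D3(BJ)/def2-SVP moves the barrier, counted from the reactant at its lowest located minimum, by no more than 0.6 kcal/mol, in electronic energy in the gas phase: the two values count as about the same. I go on to the next functional: with B3LYP-D3(BJ)/def2-SVP as the reference, PBE0-D3(BJ)/def2-TZVP//B3LYP-D3(BJ)/def2-SVP moves the barrier, counted from the reactant at its lowest located minimum, by no more than 0.2 kcal/mol, in electronic energy in the gas phase: the two values count as about the same. One level remains: with B3LYP-D3(BJ)/def2-SVP as the reference, ωB97X-D/def2-TZVP//B3LYP-D3(BJ)/def2-SVP gives a barrier, counted from the reactant at its lowest located minimum, that is 7.4 kcal/mol higher, in electronic energy in the gas phase.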